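How high is the barrier of this hydrogen shift, and what margin do I keep for a further reaction of the same class?

Let us take the structures as drawn: `CC(C)(C)[CH2:6]/[CH:10]=[CH:7]\[CH:8]=[CH:2]/[CH:4]=[CH2:9]>>CC(C)(C)/[CH:6]=[CH:10]/[CH:7]=[CH:8]\[CH:2]=[CH:4]/[CH3:9]`.

The step drawn here, read from left to right, is a [1,7]-sigmatropic hydrogen shift.

Start with what sits at the two ends of the chain. C6 is a saturated carbon: it bears a tert-butyl group, two hydrogens, of which H6 is the one that moves, and its single bond to C10. The other end, C9, is a methylene end: it bears two hydrogens and is joined to C4 by a double bond. Reactant and product are both open-chain trienes of the same composition. Counting C6 and C9, seven carbons stand in one unbranched row: C6, C10, C7, C8, C2, C4, C9. The reactant has its three double bonds at C10-C7, C8-C2 and C4-C9, linked by the single bonds C7-C8 and C2-C4. C10-C7 and C8-C2 are both drawn cis. The carbons of the tert-butyl group carry no labels, and their bonds are the same on both sides of the arrow.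

Now the bonds. H6-C6 breaks and H6-C9 forms. Along the carbon row, six bonds change their order. C4-C9 drops to a single bond, C2-C4 rises to a double bond, C8-C2 drops to a single bond, C7-C8 rises to a double bond, C10-C7 drops to a single bond, and C6-C10 rises to a double bond.

New in the product is a methyl group at C9, which now holds the former H6, and a double bond at C6, which now bears the tert-butyl group and one hydrogen. That new double bond is drawn trans; C7-C8 and C2-C4 are drawn cis.

Both barriers count from the reactant at its lowest located minimum, at B3LYP-D3(BJ)/def2-SVP in the gas phase, with geometries and harmonic frequencies of that level; in this class one molecule passes through the saddle point.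

Vibrations keep half a quantum each even at absolute zero: the zero-point energy; its change on the way to the saddle point goes into the barrier.

In electronic energy 21.4 kcal/mol, with zero-point energy 18.5 kcal/mol: this reaction's correction comes to -2.9 kcal/mol.

333 reactions of the class are counted: their median correction is -2.6 kcal/mol, and four of five run from -3.0 kcal/mol to -2.2 kcal/mol.

A margin of 0.4 kcal/mol around the electronic barrier less 2.6 kcal/mol took in at least four in five of these reactions: keep it for a further reaction.

Here: 21.4 kcal/mol less 2.6 kcal/mol leaves 18.8 kcal/mol, against 18.5 kcal/mol computed: 0.3 kcal/mol apart, inside the margin.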